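How high is the barrier of the step `c1([C@@H:4](C)NC(Nc2c(C)cccc2)=O)ccccc1.C1(=O)[N:2](C(c2c1cccc2)=O)[O:5]>>Cc1c(NC(N[C:4](c2ccccc2)C)=O)cccc1.c1c2C([N:2]([OH:5])C(c2ccc1)=O)=O`, and how long are the reacting bonds at its transition state?

C4 carries H4, a methyl group, a phenyl ring and the urea nitrogen. O5 sits on N2, and N2 stands between the two carbonyl groups of the imide. H4-O5 forms and C4-H4 breaks. The drawing shows a hydrogen atom transfer to the phthalimide N-oxyl radical.

The forecaster saw the structures, the bonds that change, the method and the questions, but no number. The forecaster reasoned that a radical at C4 would gain from delocalisation into the phenyl ring and from the adjacent nitrogen lone pair. It reasoned that the urea carbonyl would compete for that lone pair. The forecaster thought that O5 would be electrophilic on a nitrogen flanked by two acyl groups. It expected polar charge transfer from the substrate to stabilise the transition state. The forecaster argued that a nearly linear arrangement at H4 should cost some energy. The forecaster assumed that some binding between the partners would be lost at the saddle point. It expected small free energy corrections on reaching the transition state. The forecaster concluded that the transition state should be close to symmetric, with H4 about equally shared and H4-O5 slightly the shorter of the two distances.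

Now the reacting bonds. The computation yields H4-O5 of length 1.36 Å and C4-H4 at 1.26 Å at the saddle. Beside these stand C4-H4 at 1.09 Å at the reactant end of the path and H4-O5 at 0.97 Å at the path's product end. The blind guess of 1.25 Å for H4-O5 in the transition structure proved 0.11 Å too short. As to the breaking bond, the guess of 1.27 Å for C4-H4 lay 0.01 Å too long. Next to O5, the optimised structures have N2-O5 at 1.25 Å at the path's start, N2-O5 at 1.31 Å in the transition structure and N2-O5 at 1.36 Å at the path's end.

For the height of the step, values are gas-phase free energy (298 K, 1 atm, low modes after Grimme), measured from the complex of the two partners. A neural network potential named OrbMol v2 supplied the coordinates and energies. The potential was built to copy ωB97M-V/def2-TZVPD. Electronic energies were corrected by a small network taught on like steps at the potential's target DFT level. The computed answer is a barrier that comes to 17.8 kcal/mol. The blind forecast of 11.0 kcal/mol for the barrier was 6.8 kcal/mol too low. For the products, the computation yields a reaction energy of 0.1 kcal/mol from one end of the path to the other, where the products remain together as one complex. A single arrangement and conformer of the partners was followed, and a lower one may exist. Thermal terms stem from the uncorrected potential.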